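`C/[CH:9]=[CH:8]\CO.Clc1ccc([C:3](=[O:7])[O:2][OH:1])cc1>>C[C@H:9]1[C@@H:8](CO)[O:1]1.Clc1ccc([C:3]([OH:7])=[O:2])cc1`

`C/[CH:9]=[CH:8]\CO.N#Cc1cccc([C:3](=[O:7])[O:2][OH:1])c1>>C[C@@H:9]1[C@H:8](CO)[O:1]1.N#Cc1cccc([C:3]([OH:7])=[O:2])c1`

As drawn, from left to right, either reaction is an epoxidation of an alkene by a peracid (the Prilezhaev reaction).

In the 4-chlorophenyl member and the 3-cyanophenyl member alike, the alkene carries a methyl group on C9 and a hydroxymethyl group on C8, and these two groups are drawn cis. The other reactant in each is an aromatic peracid: C3 carries the carbonyl oxygen O7 and the peroxy oxygen O2, O2 is bonded to O1, and O1 carries H1. The bond changes are the same in both reactions. C9-O1 and C8-O1 form, which places O1 on the former alkene carbons. O1-O2 breaks, O1-H1 breaks and H1-O7 forms. C9-C8 drops to a single bond, O2-C3 rises to a double bond and C3-O7 drops to a single bond. The one group that is changed is the aryl group on C3: a phenyl ring with chlorine para to the ring carbon bonded to C3 in the 4-chlorophenyl member, and with a cyano group meta to that carbon in the 3-cyanophenyl member. C3 keeps its bonds to O2 and O7, and these two oxygens are the neighbours of C3 that gain or lose a bond. The chlorine and the cyano group stand out on the ring, on no reacting atom and next to none. The products of each member are the epoxide and the carboxylic acid that keeps the member's aryl group on C3.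

The numbers compared are electronic energies at B3LYP-D3(BJ)/def2-SVP; the geometries come from the gas phase for both media; either member's barrier starts from the separated molecules; gaps of 1.0 kcal/mol or less are left uncalled.

In the gas phase the calculation gives 5.2 kcal/mol for the 4-chlorophenyl member and 4.1 kcal/mol for the 3-cyanophenyl member, a gap of 1.1 kcal/mol with the 3-cyanophenyl member as the lower.

In a conductor-like polarizable continuum model of toluene, the 4-chlorophenyl member has a barrier of 5.3 kcal/mol and the 3-cyanophenyl member one of 4.5 kcal/mol; with 0.8 kcal/mol between the two, the barriers are too close to call.

Going from the gas phase to the conductor-like model of toluene, the barrier of the 4-chlorophenyl member moves by +0.1 kcal/mol, that of the 3-cyanophenyl member by +0.4 kcal/mol; taken as the 3-cyanophenyl member's barrier less the 4-chlorophenyl member's, the gap is -1.1 kcal/mol in the gas phase and -0.8 kcal/mol in the conductor-like model of toluene, a move of 0.3 kcal/mol.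

Among 549 counted pairs that 402 reactions of the class form, by size, the median move is 0.8 kcal/mol for a barrier and 0.3 kcal/mol for a gap, and eight gaps of ten move by 0.7 kcal/mol or less; 388 of the pairs have a gap that is called in the gas phase: in the conductor-like model of toluene the order is kept in 357 of these, turned round in none and too close to call in 31; this pair is one of those counted.

When a further pair of the class is taken up, the gap in the gas phase stands for the gap in the conductor-like model of toluene, give or take 0.7 kcal/mol in eight cases of ten; a barrier by itself moves by 0.8 kcal/mol in the median, at least twice as far as a gap (0.3 kcal/mol); what is counted is what the change of medium does to a pair's gap, not the error of the continuum model.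

Here the gap moves by 0.3 kcal/mol, which is within the allowance of 0.7 kcal/mol; the 3-cyanophenyl member has the lower barrier in the gas phase; in the conductor-like model of toluene the two are too close to call.

How often such an estimate holds was counted on some computed cases of the class; for further cases it may hold less often.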